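The ring of atoms in which the bonds change exists at the saddle point of `C=CC[N+:9](=[CH2:2])[O-:5].COC[CH:1]=[CH2:7]>>C=CC[N:9]1[CH2:2][CH2:7][C@H:1](COC)[O:5]1`, and it holds five atoms: O5, N9, C2, C7 and C1. The step drawn here, read from left to right, is a 1,3-dipolar cycloaddition of a nitrone to an alkene. The nitrone `C=CC[N+:9](=[CH2:2])[O-:5]` has its nitrogen, N9, formally positive; N9 carries a double bond to the methylene carbon C2, a single bond to O5, which is formally negative, and an allyl group. The alkene `[CH2:7]=[CH:1]COC` has a double bond between C7 and C1: C7 is a terminal methylene carbon, and C1 bears one hydrogen and the methoxymethyl group. With methoxymethyl as the reference group, the transition state is endo. Two bonds form. C2-C7 links the methylene carbon of the nitrone to the methylene end of the alkene, and O5-C1 links the oxygen to the substituted alkene carbon. C2-N9 drops to a single bond, and C7-C1 drops to a single bond as well. The product `C=CC[N:9]1[CH2:2][CH2:7][C@H:1](COC)[O:5]1` is a saturated ring that contains both new bonds; N9 now bears the allyl group and no formal charge, O5 has no formal charge, and C1 is a stereocentre bearing O5, the hydrogen and the methoxymethyl group. B3LYP-D3(BJ)/def2-SVP for energies, geometries and harmonic frequencies alike, ideal gases at 298.15 K and 1 atm each; in this class two molecules meet at the saddle point, and barriers count from the separated molecules. To reach a free energy of activation the electronic barrier is corrected for zero-point energy, for thermal enthalpy and, through minus the temperature times its change, for entropy. In electronic energy the barrier is 7.1 kcal/mol, in free energy 21.3 kcal/mol: this step's correction comes to +14.2 kcal/mol. Taken alone the entropy term amounts to +13.1 kcal/mol; joining two freely moving molecules into one unit at the saddle point trades translation and rotation for vibration. Among 318 steps of this class the correction runs from +13.6 kcal/mol to +15.5 kcal/mol in four cases of five, with +14.6 kcal/mol as its median; the step told here lies inside that range. With 14.6 kcal/mol added, the electronic barrier met the barrier in free energy within 1.0 kcal/mol in at least four of five counted steps; the same serves for a further step of the class. Tried on this step: 7.1 kcal/mol and 14.6 kcal/mol add up to 21.7 kcal/mol; the calculation gives 21.3 kcal/mol: 0.4 kcal/mol off, inside the margin.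

How often such an estimate holds was counted on some computed cases of the class; for further cases it may hold less often.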